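`CC(=O)[C@@H:9]([CH2:4]C(C)C)[O:7][CH:6]=[O:3]>>CC(=O)/[CH:9]=[CH:4]/C(C)C.[O:7]=[CH:6][OH:3]`

`CC(=O)[C@H:9]([CH2:4]C(F)(F)F)[O:7][CH:6]=[O:3]>>CC(=O)/[CH:9]=[CH:4]/C(F)(F)F.[O:7]=[CH:6][OH:3]`

Taken from left to right as drawn, each of the two reactions is an ester pyrolysis (syn elimination of an acid from a carboxylic or carbonic ester).

The isopropyl member carries an isopropyl group on C4 where the trifluoromethyl member carries a trifluoromethyl group. On the left-hand side of each reaction stands one molecule, the formate ester of a hydroxy ketone: C9 bears an acetyl group, a hydrogen, the ester oxygen O7 and the methylene carbon C4, and O7 is joined to the formyl carbon C6, whose carbonyl oxygen is O3. On the right-hand side stand two molecules: an unsaturated ketone, in which C4 and C9 are joined by a double bond, and formic acid, which holds O7, C6, O3 and H4, the hydrogen that C4 carries on the left-hand side. The same bonds change in both reactions. H4-O3 forms, while H4-C4 and C9-O7 break. C4-C9 rises to a double bond, O7-C6 rises to a double bond, and C6-O3 drops to a single bond. The changed group sits on C4 on each side, directly on an atom whose bonds change: on the left-hand side C4 holds H4, and on the right-hand side C4 is one end of the new double bond.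

Reaction energies are ranked with their signs, the more negative being the lower, and not ranked at 1.0 kcal/mol or less apart; the reaction energies compared come from the single level B3LYP-D3(BJ)/def2-SVP, for the gas phase; a reaction energy is, for both members, the difference between the separate, relaxed molecules of the two sides, left-hand side subtracted from right-hand side; structures are not part of the comparison: reactants and products are those of B3LYP-D3(BJ)/def2-SVP, and so are the harmonic frequencies; zero-point correction means adding, for each molecule, the energy that its harmonic vibrations keep at absolute zero. In electronic energy the isopropyl member shows a reaction energy of 16.8 kcal/mol, the trifluoromethyl member one of 21.3 kcal/mol: a difference of 4.5 kcal/mol, and the isopropyl member lies lower. The isopropyl member's reaction energy in the zero-point-corrected energy amounts to 14.1 kcal/mol, the trifluoromethyl member's to 18.5 kcal/mol; the two differ by 4.4 kcal/mol, with the isopropyl member the lower. The trifluoromethyl member's reaction energy less the isopropyl member's equals the energy of an exchange on paper, in which the trifluoromethyl member's reaction runs forwards and the isopropyl member's backwards. The isopropyl member's reaction energy shifts by -2.7 kcal/mol between electronic energy and the zero-point-corrected energy; the trifluoromethyl member's shifts by -2.8 kcal/mol; the difference reads +4.5 kcal/mol in electronic energy and +4.4 kcal/mol in the zero-point-corrected energy and so changes by 0.1 kcal/mol. For this class the count runs over 204 pairs, which draw on 220 reactions: signs aside, the median is 2.9 kcal/mol for a reaction energy's shift and 0.2 kcal/mol for a difference's change, and 0.4 kcal/mol bounds the change in eight pairs out of ten; of 128 pairs with a lower member in electronic energy, that member is still the lower in the zero-point-corrected energy in 124, the other one in none, and the call is too close in 4; the pairs counted for the class include this pair. Given a further pair from this class, take the difference in the zero-point-corrected energy to be its value in electronic energy: within 0.4 kcal/mol of that value eight times out of ten; in 124 of the 128 ranked pairs the lower member stays the same; one reaction energy alone shifts by 2.9 kcal/mol in the median, at least double the 0.2 kcal/mol of a difference; whether the harmonic treatment is right in itself, these counts do not say. In this pair the difference changes by 0.1 kcal/mol, within the rule's 0.4 kcal/mol; and the isopropyl member keeps the lower reaction energy from electronic energy to the zero-point-corrected energy.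

How often such an estimate holds was counted on some computed cases of the class; for further cases it may hold less often.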